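What could the forecaster see, and what not? It could see two drawn reactants, `N[C:9](O)=[O:8]` and `C=[CH:2][N:7](C)C`, and one drawn product, `C=[CH:2][O:8][C@:9](N)(O)[N:7](C)C`. It was also told which bonds change. N7-C9 forms and C2-O8 forms, N7-C2 breaks, and C9-O8 drops to a single bond. The four reacting atoms C2, N7, C9 and O8 close a ring of four at the transition state. No energy, no length and no bond order of the calculation was in view.

How high did it think the barrier would be? The forecaster reasoned that a ring this small would offer poor overlap for substitution at a vinylic carbon. It expected C9 to be a weak electrophile, since an amino group and a hydroxyl group sit on it and were thought to feed it electrons. The forecaster argued that the lone pair on N7 is shared with the vinyl group, so that N7 should be a weak nucleophile and its bond to C2 should be strengthened. Attack of O8 at C2 was also expected to be unfavourable. From these reasons the forecaster concluded that the barrier should be high.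

Where did it place the transition state? The forecaster thought the product would give up the stabilisation of both reactants and should therefore lie above them. A transition state of such a step was expected to look like the product, that is, to be late. The forecaster pictured N7 largely bonded to C9, with the bond from N7 to C2 stretched and O8 closing in on C2. Both of these distances were expected to be well away from ordinary single-bond values.

The energies are electronic energies at B3LYP-D3/TZVP in the gas phase, each side as the set optimised it, each molecule on its own: the energies and the saddle point come from the RGD1 data set, which assigned the saddle point to this reaction with a trained classifier and reports no path followed from it at a DFT level. Ours are the bond orders (Wiberg, IAO basis) and the IAO charges, at B3LYP-D3(BJ)/def2-SVP on the set's geometries.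

What has to be known before anything else? The geometry of the four-membered ring. For the new bond from nitrogen to the former carbonyl carbon, the optimised saddle point has N7-C9 measuring 1.55 Å at the transition state. The other new bond is the one from oxygen to the vinylic carbon, and there the structure shows C2-O8 measuring 1.71 Å. On that distance, the forecast of 1.90 Å for C2-O8 was 0.19 Å too long. The bond that is given up comes next, with N7-C2 measuring 1.73 Å. The forecast of 1.95 Å for N7-C2 was 0.22 Å too long.

Lengths alone do not tell how much bonding there is, so what do the bond orders say? They show N7-C9 with a bond order of 0.80 and C2-O8 with a bond order of 0.56, beside N7-C2 with a bond order of 0.61. The former carbonyl bond appears as C9-O8 with a bond order of 1.09.

How far has each bond come, set against the reactant and product pictures? For the nitrogen-carbon bond that forms, N7-C9 has made 82% of its change in bond order at the transition state. For the other two, C2-O8 has made 54% of its change in bond order, and N7-C2 has made 48% of its change in bond order. At the transition state, N7-C9 is further along than C2-O8, and at the transition state, N7-C9 is further along than N7-C2. On average the three forming and breaking bonds stand at 61% of their change in bond order at the transition state. As to the position of the saddle point, the blind forecast that the transition state would be late holds: the saddle point is late.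

What remains is the energy. Between reactants and product the data set has a 14.6 kcal/mol reaction energy. For the way back it has a reverse barrier of 44.6 kcal/mol above the product. In the forward direction the climb comes out as a 59.2 kcal/mol barrier above the separate reactants. The blind forecast of 60.0 kcal/mol for the barrier was 0.8 kcal/mol too high, which counts as a hit.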